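`C[N:8]=[C:7]=[N:6]c1ccc(Cl)cc1.C[C:9](=[O:2])[OH:4]`

One position varies and nothing else: the group on N6 of a carbodiimide, which meets acetic acid in every member. Five groups are tried there: 4-chlorophenyl, 2-pyridyl, isopropyl, 2-methoxyphenyl and oxazol-2-yl. What has to be known before any energy comes in? To begin with, what the reaction does to the atoms. Take the 4-chlorophenyl member: `C[N:8]=[C:7]=[N:6]c1ccc(Cl)cc1.C[C:9](=[O:2])[OH:4]>>C/[N:8]=[C:7](/[NH:6]c1ccc(Cl)cc1)[O:2][C:9](C)=[O:4]`. Read from the drawing, H4 leaves O4 of the acid and arrives on N6, while the carbonyl oxygen O2 attaches to the central carbon C7. Two bonds form, N6-H4 and C7-O2, and one breaks, O4-H4. In the same step N6-C7 drops to a single bond, O2-C9 drops to a single bond, and C9-O4 rises to a double bond. The other four members change the same atoms, and the second nitrogen of the chain carries a methyl group in each of them.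

Where, then, does the difference sit? The group that changes is bonded to N6 itself, the atom that takes up H4. As drawn, the groups fall into three sets. The isopropyl member `CN=[C:7]=[N:6]C(C)C` has N6 on a saturated carbon bearing two methyl groups. The 4-chlorophenyl member has N6 on a benzene ring with chlorine on the ring carbon opposite the point of attachment, and the 2-methoxyphenyl member `CN=[C:7]=[N:6]c1ccccc1OC` has N6 on a benzene ring with the methoxy group on the ring carbon next to that point. In the 2-pyridyl member `C[N:8]=[C:7]=[N:6]c1ccccn1` and the oxazol-2-yl member `C[N:8]=[C:7]=[N:6]c1ncco1`, the ring carbon bound to N6 also carries a ring nitrogen, and in the oxazol-2-yl member that same carbon carries a ring oxygen as well. The ring of the 2-pyridyl group has six atoms, that of the oxazol-2-yl group five.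

None of this gives a barrier for any of them. How high is each one? Does the reaction energy change along with it, or the length of a forming bond? And how evenly do the three bonds change? Each question needs its own number.

What follows is electronic energy at ωB97M-V/def2-TZVP on geometries from B3LYP-D3(BJ)/def2-SVP in the gas phase, with each barrier counted from the separated molecules, wherever nothing else is named. Begin with one pair of groups: the barrier in electronic energy above the separated molecules at ωB97M-V/def2-TZVP//B3LYP-D3(BJ)/def2-SVP in the gas phase for the 4-chlorophenyl member, 7.4 kcal/mol, and that for the 2-pyridyl member, 8.2 kcal/mol, are about the same. The saturated carbon on N6 comes with a barrier of 6.8 kcal/mol in electronic energy above the separated molecules at ωB97M-V/def2-TZVP//B3LYP-D3(BJ)/def2-SVP in the gas phase for the isopropyl member. What of the two remaining groups? The highest barriers in electronic energy above the separated molecules at ωB97M-V/def2-TZVP//B3LYP-D3(BJ)/def2-SVP in the gas phase in the series are about the same: 10.2 kcal/mol for the oxazol-2-yl member and 10.1 kcal/mol for the 2-methoxyphenyl member. Across all five, the calculation returns a range of 3.4 kcal/mol between the lowest and the highest value of the barrier in electronic energy above the separated molecules at ωB97M-V/def2-TZVP//B3LYP-D3(BJ)/def2-SVP in the gas phase in the series.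

A barrier leaves open what the whole step is worth, and a careful reader asks for that separately. The calculation puts the isopropyl case at a reaction energy of -17.9 kcal/mol in electronic energy between the separate, relaxed molecules of the two sides at ωB97M-V/def2-TZVP//B3LYP-D3(BJ)/def2-SVP in the gas phase for the isopropyl member. For the 2-pyridyl group the figure is a reaction energy of -17.2 kcal/mol in electronic energy between the separate, relaxed molecules of the two sides at ωB97M-V/def2-TZVP//B3LYP-D3(BJ)/def2-SVP in the gas phase for the 2-pyridyl member. The ring with the methoxy group gives a reaction energy of -16.4 kcal/mol in electronic energy between the separate, relaxed molecules of the two sides at ωB97M-V/def2-TZVP//B3LYP-D3(BJ)/def2-SVP in the gas phase for the 2-methoxyphenyl member. The ring with chlorine gives a reaction energy of -16.0 kcal/mol in electronic energy between the separate, relaxed molecules of the two sides at ωB97M-V/def2-TZVP//B3LYP-D3(BJ)/def2-SVP in the gas phase for the 4-chlorophenyl member. With the oxazol-2-yl group the step comes to a reaction energy of -13.7 kcal/mol in electronic energy between the separate, relaxed molecules of the two sides at ωB97M-V/def2-TZVP//B3LYP-D3(BJ)/def2-SVP in the gas phase for the oxazol-2-yl member. Does the reaction energy go along with the barrier here? Among the five members, in every pair that differs in both, the lower barrier in electronic energy above the separated molecules at ωB97M-V/def2-TZVP//B3LYP-D3(BJ)/def2-SVP in the gas phase goes with the lower reaction energy between the separate, relaxed molecules of the two sides; in three further pairs the barrier differs though the reaction energy does not. Now the geometry at the transition state, starting with the carbon-oxygen bond being made.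

How long is C7-O2 at the saddle point in each member? The optimised structures have C7-O2 measuring 2.10 Å at the transition state of the isopropyl member, C7-O2 measuring 2.06 Å at the transition state of the 2-pyridyl member and C7-O2 measuring 2.04 Å at the transition state of the 2-methoxyphenyl member. The remaining two have C7-O2 measuring 2.02 Å at the transition state of the 4-chlorophenyl member and C7-O2 measuring 1.89 Å at the transition state of the oxazol-2-yl member. Does the C7-O2 distance go along with the barrier here? Among the five members, in every pair that differs in both, the lower barrier in electronic energy above the separated molecules at ωB97M-V/def2-TZVP//B3LYP-D3(BJ)/def2-SVP in the gas phase goes with the longer C7-O2 distance at the transition state; in two further pairs the barrier differs though that distance does not. Two distances remain, N6-H4 and O4-H4.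

Where does H4 stand between N6 and O4? For the nitrogen side, in rising order of the length of N6-H4 at the transition state: the isopropyl member, 1.15 Å, and the 2-methoxyphenyl member, 1.16 Å, and the 2-pyridyl member, 1.17 Å, about the same; the 4-chlorophenyl member, 1.22 Å; the oxazol-2-yl member, 1.28 Å. For the oxygen side, in rising order of the length of O4-H4 at the transition state: the oxazol-2-yl member, 1.20 Å; the 4-chlorophenyl member, 1.26 Å; the 2-methoxyphenyl member, 1.34 Å, and the 2-pyridyl member, 1.34 Å, and the isopropyl member, 1.37 Å, about the same.

Distances alone leave unsaid how much bonding has been made and lost at that point, and for this a second measure is needed. Bond orders are Wiberg bond orders in the IAO basis, at B3LYP-D3(BJ)/def2-SVP. As to where the saddle point stands on the path, the transition state is central in all five members. What share of the change has been made by then? The three forming and breaking bonds have made 50% of their change in bond order on average at the transition state of the isopropyl member. For comparison, the three forming and breaking bonds have made 44% of their change in bond order on average at the transition state of the oxazol-2-yl member. How evenly do the three bonds change? The calculation assigns a synchronicity of 0.75 at the transition state of the isopropyl member, a synchronicity of 0.79 at the transition state of the 2-methoxyphenyl member and a synchronicity of 0.79 at the transition state of the 2-pyridyl member. The other two groups come with a synchronicity of 0.83 at the transition state of the 4-chlorophenyl member and a synchronicity of 0.95 at the transition state of the oxazol-2-yl member.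

One last check looks inside single members, bond by bond. N6-H4 is further along than C7-O2 at the transition state of the isopropyl member, and at the transition state of the isopropyl member, C7-O2 is less advanced than O4-H4. What of the two bonds to H4 in the oxazol-2-yl member? N6-H4 and O4-H4 are about equally far along at the transition state of the oxazol-2-yl member.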